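On seeing `Cc1n[nH]c(=O)[nH]1` and `[H]/N=N/C(C)=N\C=O`, the forecaster thought at once of a hydrogen shift between neighbouring ring atoms joined to a ring opening. The forecaster reasoned that the stability of the five-membered ring would work against the step.

What do the drawn structures demand? In the labelled reaction `C[c:4]1[n:2][nH:1][c:8](=O)[nH:7]1>>[H]/[N:1]=[N:2]/[C:4](C)=[N:7]\[CH:8]=O`, H7 sits on N7, and N7 is bonded to the carbonyl carbon C8. N7-H7 breaks. C8-H7 forms. N1-C8 breaks, so the ring opens into a chain that ends in a formyl group at C8.

How high should the barrier be? The forecaster argued that pulling H7 off N7 would cost the stabilisation that the ring and the amide-type nitrogen provide. It reasoned that H7 would have to bridge two atoms already bonded to each other, and that such shifts should be costly in themselves. The forecaster held that the carbonyl oxygen might make C8 a fair acceptor for the hydrogen, but that this could hardly make up for the lost ring. A very high barrier was expected.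

Where should the transition state lie? The forecaster assumed that the open chain would lie high above the ring, and it concluded that the transition state should look like the product. The forecaster pictured N1-C8 stretched beyond an ordinary single bond. It expected H7 to stand roughly midway yet already detached from N7.

What geometry does the calculation give? The ring starts with an N7-H7 distance of 1.01 Å at the reactant end of the path and an N1-C8 distance of 1.38 Å. At the saddle point the calculation finds C8-H7 at 1.23 Å and N7-H7 at 1.70 Å and N1-C8 at 1.51 Å at the transition state. It is characterised by a single imaginary frequency of 706i cm-1, and N7-H7 makes up 91% of the stretching of the three forming and breaking bonds in the imaginary mode.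

How far has each bond changed there? A convention comes in at this point: by bond order is meant the Wiberg bond order in the IAO basis, by charge the IAO charge. For the hydrogen the calculation gives two figures: N7-H7 has covered 82% of the way to its product bond order at the transition state, and C8-H7 has covered 64% of the way to its product bond order. For the ring bond, N1-C8 has covered 30% of the way to its product bond order. Across the set, on average the three forming and breaking bonds stand at 59% of their change in bond order. As for the sequence of hydrogen loss and ring opening, along the path N1-C8 lags behind N7-H7.

How high is the climb? On the energies, barriers are counted from the minimum at the reactant end of the path; unless something else is named they are given in electronic energy, in the gas phase, at B3LYP-D3(BJ)/def2-SVP. The calculation gives a barrier of 85.9 kcal/mol in electronic energy above the minimum at the reactant end of the path at B3LYP-D3(BJ)/def2-SVP in the gas phase. For the step as a whole it gives a reaction energy of 60.7 kcal/mol in electronic energy between the minima at the two ends of the path at B3LYP-D3(BJ)/def2-SVP in the gas phase.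

What became of the guesses? On the energy: the blind forecast of 70.0 kcal/mol for the barrier in electronic energy above the minimum at the reactant end of the path at B3LYP-D3(BJ)/def2-SVP in the gas phase came out 15.9 kcal/mol too low. On the bond from nitrogen to hydrogen: the blind forecast of 1.30 Å for N7-H7 at the transition state came out 0.40 Å too short. On the ring bond: the forecast of 1.98 Å for N1-C8 came out 0.47 Å too long. On the place of the saddle point along the path: the blind forecast that the transition state would be late does not hold: this is a central transition state.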